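The forecaster was handed the structures, the bonds that change, the level, the medium and the question, and it saw no energy, distance or bond order from the calculation. A synthetic chemist starts from the same place, with the drawing: `CC(=O)O[C:1]([CH:2]=[CH2:6])=[CH2:5].FC[CH:8]=[O:4]>>CC(=O)O[C:1]1=[CH:2][CH2:6][O:4][C@@H:8](CF)[CH2:5]1`.

As drawn, from left to right, this step is a hetero-Diels-Alder reaction of a diene with a heterodienophile.

Partner A is `[CH2:6]=[CH:2][C:1](=[CH2:5])OC(C)=O`, which bears C1, C2, C5 and C6, and partner B is `[O:4]=[CH:8]CF`, which bears O4 and C8. Reading the drawing, the ester oxygen hangs on C1, an internal carbon of the diene. C5 is the methylene end attached to C1, and C6 is the methylene end attached to C2. Partner B carries a fluoromethyl group on its aldehyde carbon, C8. Two new bonds form, C5-C8 and C6-O4, and the drawn product ring has six atoms, one of them oxygen. In that ring C5-C1, C2-C6 and C8-O4 each drop to a single bond, and C1-C2 rises to a double bond.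

The forecaster reasoned that the ester oxygen on C1 would push electron density toward C5. It reasoned that the fluoromethyl group would leave the aldehyde carbon C8 still poorer in electrons. The forecaster concluded that C5 should pair with C8, and that this carbon-carbon bond should be clearly the shorter of the two at the transition state. The forecaster expected the carbon-oxygen bond to be still long and loose at that point. The forecaster reasoned that this push and pull should bring the barrier under that of a plain diene with a simple aldehyde. The forecaster concluded that one bond in front and the other trailing would still make a central transition state overall.

Now to the calculation, and to the energies first. Here the level is ωB97M-V/def2-TZVP//B3LYP-D3(BJ)/def2-SVP in the gas phase, energies are told in electronic energy and a barrier is measured from the separated molecules, save where something else is named. How high is the climb from the two separate molecules to the saddle point? The calculation gives an 18.4 kcal/mol barrier at ωB97M-V/def2-TZVP//B3LYP-D3(BJ)/def2-SVP in the gas phase, in electronic energy, above the separated molecules. The blind forecast of 22.0 kcal/mol for the barrier in electronic energy above the separated molecules at ωB97M-V/def2-TZVP//B3LYP-D3(BJ)/def2-SVP in the gas phase was 3.6 kcal/mol too high. The whole step, from the open partners to the closed ring, carries a -30.9 kcal/mol reaction energy at ωB97M-V/def2-TZVP//B3LYP-D3(BJ)/def2-SVP in the gas phase, in electronic energy, between the separate, relaxed molecules of the two sides. Next come the frontier orbitals, where the gap from the HOMO of partner B to the LUMO of partner A at B3LYP-D3(BJ)/def2-SVP, 6.3 eV, is larger than the gap from the HOMO of partner A to the LUMO of partner B at B3LYP-D3(BJ)/def2-SVP, 5.2 eV.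

Then the geometry, which is what a chemist wants to picture. At the transition state the reacting atoms form a ring of six atoms, in the endo arrangement. On the carbon-carbon side, the optimised structure has C5-C8 measuring 1.95 Å at the transition state. The forecast of 2.08 Å for C5-C8 was 0.13 Å too long, which counts as a hit. The other new link, between the end of the diene and the aldehyde oxygen, comes out with C6-O4 measuring 2.17 Å. The forecast of 2.42 Å for C6-O4 was 0.25 Å too long. For comparison, the ring ends up with C5-C8 measuring 1.54 Å at the product end of the path and C6-O4 measuring 1.42 Å.

Distances alone leave open how much bonding is present, and bond orders speak to that. By bond order is meant the Wiberg bond order in the IAO basis, by charge the IAO charge, at B3LYP-D3(BJ)/def2-SVP. How far have the new bonds come at the saddle point? Here the bond order of C5-C8 at the transition state, 0.51, is larger than that of C6-O4, 0.29. C5-C8 has made 52% of its change in bond order at the transition state, and C6-O4 has made 30% of its change in bond order. The two forming bonds have made 41% of their change in bond order on average. The old bonds can be checked in the same way. In partner A the structure has C5-C1 with a bond order of 1.34, C1-C2 with a bond order of 1.32 and C2-C6 with a bond order of 1.56. Partner B keeps C8-O4 with a bond order of 1.43. As to the overall look of the transition state, the blind forecast that the transition state would be central holds: the saddle point is central.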